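`COC(=O)[C:5]#[N+:2][O-:3].CN(C)[C:8]#[N:7]`

Look at the groups on the reacting atoms before anything else. In the nitrile oxide, the ester group stands on C5, and next to C5 come N2, with its formal plus charge, and O3, with its formal minus charge. In the other molecule, the dimethylamino group stands on C8, and C8 carries N7 at the end of the cyano group. Here is the step as drawn: `COC(=O)[C:5]#[N+:2][O-:3].CN(C)[C:8]#[N:7]>>COC(=O)[c:5]1[n:2][o:3][c:8](N(C)C)[n:7]1`.

As drawn, from left to right, this step is a 1,3-dipolar cycloaddition of a nitrile oxide to a cyano group.

What must happen? Two bonds form: C5-N7 and O3-C8. Both groups stay where they were, the ester group on C5 and the dimethylamino group on C8. Can you count the ring in the product? C5, N2, O3, C8 and N7 make five atoms. At the saddle point, the reacting atoms already form a ring of five atoms. That saddle point and the minima on both sides were optimised at B3LYP-D3(BJ)/def2-SVP, and every other level you meet today is a single point on those geometries.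

So your questions are these. How high is the barrier, and what does it become at each other level? A word on reading energies: unless the sentence names something else, read every energy as electronic energy at B3LYP-D3(BJ)/def2-SVP in the gas phase and every barrier as measured from the separated molecules.

Take the shifts ahead of the barriers. What does the second level bring? With B3LYP-D3(BJ)/def2-SVP as the reference, PBE0-D3(BJ)/def2-TZVP//B3LYP-D3(BJ)/def2-SVP gives a barrier, counted from the separated molecules, that is 2.9 kcal/mol higher, in electronic energy in the gas phase. And the third? With B3LYP-D3(BJ)/def2-SVP as the reference, ωB97M-V/def2-TZVP//B3LYP-D3(BJ)/def2-SVP gives a barrier, counted from the separated molecules, that is 4.4 kcal/mol higher, in electronic energy in the gas phase.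

Now, what are the barriers themselves, level by level? The barrier in electronic energy above the separated molecules in the gas phase, always with the saddle point and the minima on both sides as optimised at B3LYP-D3(BJ)/def2-SVP, comes to 8.3 kcal/mol at B3LYP-D3(BJ)/def2-SVP, 11.2 kcal/mol at PBE0-D3(BJ)/def2-TZVP and 12.7 kcal/mol at ωB97M-V/def2-TZVP.

Turn now to the two ends of the step, the separate reactants and the product you drew. The calculation yields a reaction energy that comes to -63.7 kcal/mol between the separate, relaxed molecules of the two sides, in electronic energy at B3LYP-D3(BJ)/def2-SVP in the gas phase. Next comes a reaction energy that comes to -67.8 kcal/mol between the separate, relaxed molecules of the two sides, in electronic energy at PBE0-D3(BJ)/def2-TZVP//B3LYP-D3(BJ)/def2-SVP in the gas phase. Then comes a reaction energy that comes to -69.0 kcal/mol between the separate, relaxed molecules of the two sides, in electronic energy at ωB97M-V/def2-TZVP//B3LYP-D3(BJ)/def2-SVP in the gas phase.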